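What are the two molecules of the step `C1CC(/[CH:3]=[CH:5]\[CH2:4][SiH3:8])C1>>C1CC([C@@H:3]([SiH3:8])[CH:5]=[CH2:4])C1`, which bonds are new and which are gone, and what sits at the reacting atoms? The step drawn here, read from left to right, is a 1,3-silyl shift of an allylsilane.

In the reactant `[SiH3:8][CH2:4]/[CH:5]=[CH:3]\C1CCC1`, C3 carries a cyclobutyl group and one hydrogen and is joined by a double bond, drawn cis, to C5. C5 carries one hydrogen and is bonded to C4, a methylene carbon that bears the silyl group through Si8. In the product `[CH2:4]=[CH:5][C@H:3]([SiH3:8])C1CCC1`, C3 bears four different groups: the cyclobutyl group, one hydrogen, the silyl group and C5. It is a stereocentre with its configuration drawn. C5 and C4 make up a vinyl group, with C4 as its methylene end. The new bond is Si8-C3, and Si8-C4 is lost. C4-C5 rises to a double bond, and C5-C3 drops to a single bond.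

A reaction energy is the difference between the reactant and the product, each at its lowest located minimum; the geometries come from B3LYP-D3(BJ)/def2-SVP and stay the same at both levels; the energies are electronic, in the gas phase. This step's reaction energy is 3.8 kcal/mol at B3LYP/def2-SVP and 2.7 kcal/mol at B3LYP-D3(BJ)/def2-SVP, a shift of -1.1 kcal/mol. Over 227 counted steps of this class, the shift has its median at -2.0 kcal/mol; -2.8 kcal/mol to -0.7 kcal/mol holds eight of ten; this step is among those counted and lies inside that span. On a further step of the class, the class's rule gives that step's reaction energy at B3LYP-D3(BJ)/def2-SVP as the one at B3LYP/def2-SVP less 2.0 kcal/mol, allowing 1.3 kcal/mol (how far that span reaches from its median); the margin tells how well the one level can stand in for the other in this class, not how accurate either is. Applied to this step, the rule turns 3.8 kcal/mol into 1.8 kcal/mol (less 2.0 kcal/mol), where B3LYP-D3(BJ)/def2-SVP gives 2.7 kcal/mol; the difference, 0.9 kcal/mol, is inside the margin.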